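`C[C:9](C)=[CH2:1].Fc1cc(F)cc([C:2](=[O:10])[O:3][OH:4])c1`

On C9 of the alkene `C[C:9](C)=[CH2:1]` sit two methyl groups, and C1, its partner across the double bond, carries two hydrogens. In the peracid `Fc1cc(F)cc([C:2](=[O:10])[O:3][OH:4])c1`, C2 bears an aromatic ring with two fluorine atoms, a double bond to O10 and a single bond to O3. The chain then runs on from O3 to O4 and ends in H4.

The step as drawn is `C[C:9](C)=[CH2:1].Fc1cc(F)cc([C:2](=[O:10])[O:3][OH:4])c1>>C[C:9]1(C)[CH2:1][O:4]1.Fc1cc(F)cc([C:2]([OH:10])=[O:3])c1`.

The step drawn here, read from left to right, is an epoxidation of an alkene by a peracid (the Prilezhaev reaction).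

Which bonds have to change? Read off the drawing, C1-O4 and C9-O4 form, so O4 ends up bonded to both alkene carbons in the three-membered ring of `C[C:9]1(C)[CH2:1][O:4]1`. O4-O3 breaks. O4-H4 breaks and H4-O10 forms, so the hydrogen passes to O10. C1-C9 drops to a single bond, O3-C2 rises to a double bond and C2-O10 drops to a single bond, which leaves the acid `O=C(O)c1cc(F)cc(F)c1`.

Where does the saddle point of this change come from? The saddle point and the minima on both sides were optimised at B3LYP-D3(BJ)/def2-SVP in gas phase, and each other level named below is a single point on those geometries.

What does each of those levels do to the barrier? From here on, unless the sentence names something else, read every energy as electronic energy at B3LYP-D3(BJ)/def2-SVP in the gas phase and every barrier as measured from the separated molecules.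

Begin with the single point that swaps the basis set and drops the dispersion term. Set against B3LYP-D3(BJ)/def2-SVP, B3LYP/6-31G(d)//B3LYP-D3(BJ)/def2-SVP raises the barrier, counted from the separated molecules, by 2.5 kcal/mol; both barriers are in electronic energy in the gas phase.

Now keep the basis set of the geometry and take away the dispersion term alone. At B3LYP-D3(BJ)/def2-SVP, in electronic energy, the D3(BJ) dispersion term lowers the barrier, counted from the separated molecules, by 4.3 kcal/mol.

Next the dispersion term stays and the basis set changes. Set against B3LYP-D3(BJ)/def2-SVP, B3LYP-D3(BJ)/def2-TZVP//B3LYP-D3(BJ)/def2-SVP raises the barrier, counted from the separated molecules, by 1.1 kcal/mol; both barriers are in electronic energy in the gas phase.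

The remaining two single points change the functional as well as the basis set. Set against B3LYP-D3(BJ)/def2-SVP, ωB97M-V/def2-TZVP//B3LYP-D3(BJ)/def2-SVP raises the barrier, counted from the separated molecules, by 10.2 kcal/mol; both barriers are in electronic energy in the gas phase. For the second of them, set against B3LYP-D3(BJ)/def2-SVP, ωB97X-D/def2-TZVP//B3LYP-D3(BJ)/def2-SVP raises the barrier, counted from the separated molecules, by 10.3 kcal/mol; both barriers are in electronic energy in the gas phase.

How high, then, does the barrier itself stand at each of these levels? With the saddle point and the minima on both sides kept as optimised at B3LYP-D3(BJ)/def2-SVP, the barrier in electronic energy above the separated molecules in the gas phase comes to 8.6 kcal/mol at B3LYP-D3(BJ)/def2-SVP, 11.1 kcal/mol at B3LYP/6-31G(d), 12.9 kcal/mol at B3LYP/def2-SVP, 9.7 kcal/mol at B3LYP-D3(BJ)/def2-TZVP, 18.8 kcal/mol at ωB97M-V/def2-TZVP and 18.9 kcal/mol at ωB97X-D/def2-TZVP.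

What remains open is the energy between the two sides of the drawn equation. The starting figure is a reaction energy of -50.5 kcal/mol at B3LYP-D3(BJ)/def2-SVP in the gas phase, in electronic energy, between the separate, relaxed molecules of the two sides. The same list of levels brings a reaction energy of -48.8 kcal/mol at B3LYP/6-31G(d)//B3LYP-D3(BJ)/def2-SVP in the gas phase, in electronic energy, between the separate, relaxed molecules of the two sides, and next comes a reaction energy of -50.6 kcal/mol at B3LYP/def2-SVP//B3LYP-D3(BJ)/def2-SVP in the gas phase, in electronic energy, between the separate, relaxed molecules of the two sides. Then stands a reaction energy of -47.8 kcal/mol at B3LYP-D3(BJ)/def2-TZVP//B3LYP-D3(BJ)/def2-SVP in the gas phase, in electronic energy, between the separate, relaxed molecules of the two sides. The closing pair is a reaction energy of -52.4 kcal/mol at ωB97M-V/def2-TZVP//B3LYP-D3(BJ)/def2-SVP in the gas phase, in electronic energy, between the separate, relaxed molecules of the two sides and a reaction energy of -53.2 kcal/mol at ωB97X-D/def2-TZVP//B3LYP-D3(BJ)/def2-SVP in the gas phase, in electronic energy, between the separate, relaxed molecules of the two sides.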